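`c1c[c:2]([O:9][CH2:6][CH:10]=[CH2:3])[cH:4][c:8](-c2ccoc2)c1`

The ether oxygen O9 sits on the ring carbon C2 of a benzene ring and carries an allyl group through its methylene carbon C6. Next to C2 lies C4, a ring carbon that bears a hydrogen, and on the other side of C4 stands C8, which carries a furan ring through that ring's third position. The allyl chain runs from C6 through C10 and ends in the alkene carbon C3. The reaction as drawn is `c1c[c:2]([O:9][CH2:6][CH:10]=[CH2:3])[cH:4][c:8](-c2ccoc2)c1>>C1=C[C:2](=[O:9])[C@@H:4]([CH2:3][CH:10]=[CH2:6])[C:8](c2ccoc2)=C1`.

Reading across the arrow, the new bond C4-C3 forms and O9-C6 breaks. C2-O9 rises to a double bond, and C6-C10 rises to a double bond, while C10-C3 drops to a single bond. In the ring, C4-C2 and C8-C4 each drop to a single bond, and C4 keeps its hydrogen and now also holds the allyl group. As drawn, from left to right, this step is a Claisen-type [3,3]-sigmatropic rearrangement of an allyl vinyl or allyl aryl ether, sulfide or amine.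

At the saddle point, six of the seven labelled atoms form a ring with the shape of a boat, and a bond that changes lies outside that ring. The saddle point and the minima on both sides were optimised at B3LYP-D3(BJ)/def2-SVP, and each further level here is a single point on those geometries. How high is the barrier at the level of the geometry, what is the reaction energy there, and how far do both numbers differ at the other levels? Energies are given in electronic energy at B3LYP-D3(BJ)/def2-SVP in the gas phase and a barrier is counted from the reactant at its lowest located minimum, unless something else is named.

The calculation puts the step at a barrier of 36.3 kcal/mol at B3LYP-D3(BJ)/def2-SVP in the gas phase, in electronic energy, above the reactant at its lowest located minimum. For the step as a whole, the same level has an 8.2 kcal/mol reaction energy at B3LYP-D3(BJ)/def2-SVP in the gas phase, in electronic energy, between the reactant and the product, each at its lowest located minimum.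

What does a single point at another level make of this saddle point? The next one brings a barrier of 38.7 kcal/mol at B3LYP/6-31G(d)//B3LYP-D3(BJ)/def2-SVP in the gas phase, in electronic energy, above the reactant at its lowest located minimum. Its counterpart for the whole step is a 10.0 kcal/mol reaction energy at B3LYP/6-31G(d)//B3LYP-D3(BJ)/def2-SVP in the gas phase, in electronic energy, between the reactant and the product, each at its lowest located minimum. From B3LYP-D3(BJ)/def2-SVP to B3LYP/6-31G(d)//B3LYP-D3(BJ)/def2-SVP the barrier, counted from the reactant at its lowest located minimum, rises by 2.4 kcal/mol; both barriers are in electronic energy in the gas phase.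

The remaining single point uses another functional and another basis set, and it brings a barrier of 41.5 kcal/mol at ωB97X-D/6-311+G(d,p)//B3LYP-D3(BJ)/def2-SVP in the gas phase, in electronic energy, above the reactant at its lowest located minimum. For the whole step, it has a 4.9 kcal/mol reaction energy at ωB97X-D/6-311+G(d,p)//B3LYP-D3(BJ)/def2-SVP in the gas phase, in electronic energy, between the reactant and the product, each at its lowest located minimum. From B3LYP-D3(BJ)/def2-SVP to ωB97X-D/6-311+G(d,p)//B3LYP-D3(BJ)/def2-SVP the barrier, counted from the reactant at its lowest located minimum, rises by 5.2 kcal/mol; both barriers are in electronic energy in the gas phase.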